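`C[C:2]1(C)[O:3][CH:4]=[C:7]1Oc1ccccc1>>C[C:2](C)=[C:7](Oc1ccccc1)[CH:4]=[O:3]`

`C[C:2]1(C)[O:3][CH:4]=[C:7]1C(=O)C(F)(F)F>>C[C:2](C)=[C:7](C(=O)C(F)(F)F)[CH:4]=[O:3]`

Read from left to right, both reactions drawn here are of one class: each is a four-electron ring opening of a 2H-oxete.

The single change between the two structures is the group on C7: the phenoxy member bears a phenoxy group, attached through its oxygen, and the trifluoroacetyl member bears a trifluoroacetyl group, attached through its carbonyl carbon. Each reactant is a four-membered ring of one oxygen and three carbons, with one double bond. In both members O3 is bonded to C2 and C4, C2 carries two methyl groups and is bonded to C7, and C4 carries one hydrogen and is double-bonded to C7. The same bonds change in both reactions. O3-C2 breaks, and the ring opens. C7-C2 rises to a double bond, O3-C4 rises to a double bond, and C4-C7 drops to a single bond. The varied group sits directly on C7, a ring atom next to C2, which is one end of the breaking bond. Each product is an open-chain molecule with an aldehyde at C4 and an alkene between C7 and C2. The phenoxy member gives an aldehyde that also bears an ether oxygen on C7, and the trifluoroacetyl member gives an aldehyde that also bears a ketone on C7.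

Both levels are asked on one set of geometries, optimised at B3LYP-D3(BJ)/def2-SVP; the kind of energy and the medium stay the same throughout: electronic energy, in the gas phase; a gap is called only where it is larger than 1.0 kcal/mol; the zero of both barriers is the reactant at its lowest located minimum.

At B3LYP-D3(BJ)/def2-SVP the calculation gives 24.8 kcal/mol for the phenoxy member and 18.9 kcal/mol for the trifluoroacetyl member, a gap of 5.9 kcal/mol with the trifluoroacetyl member as the lower.

At B3LYP-D3(BJ)/def2-TZVP the barrier is 22.9 kcal/mol for the phenoxy member and 17.4 kcal/mol for the trifluoroacetyl member; the trifluoroacetyl member's is the lower by 5.5 kcal/mol.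

The phenoxy member's barrier moves by -1.9 kcal/mol from B3LYP-D3(BJ)/def2-SVP to B3LYP-D3(BJ)/def2-TZVP, the trifluoroacetyl member's by -1.5 kcal/mol; taken as the trifluoroacetyl member's barrier less the phenoxy member's, the gap is -5.9 kcal/mol at B3LYP-D3(BJ)/def2-SVP and -5.5 kcal/mol at B3LYP-D3(BJ)/def2-TZVP, a move of 0.4 kcal/mol.

For the 368 pairs counted in this class, which 264 reactions make up, a gap moves by 0.3 kcal/mol in the median where a barrier moves by 1.8 kcal/mol (sizes alone), and by 0.6 kcal/mol or less in eight pairs of ten; where the gap is called at B3LYP-D3(BJ)/def2-SVP, in 296 pairs, the order holds at B3LYP-D3(BJ)/def2-TZVP in 291, turns in none and is too close to call in 5; this pair is one of those counted.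

If a further pair of this class is in question, the gap at B3LYP-D3(BJ)/def2-SVP carries over to B3LYP-D3(BJ)/def2-TZVP as it is, within 0.6 kcal/mol in eight cases of ten; against a gap's 0.3 kcal/mol, a barrier's own median move is 1.8 kcal/mol: twice as much or more; these numbers are on the change of level alone, not on how true either level is.

This pair's own move of the gap, 0.4 kcal/mol, lies within the 0.6 kcal/mol of eight in ten; the trifluoroacetyl member has the lower barrier at B3LYP-D3(BJ)/def2-SVP and at B3LYP-D3(BJ)/def2-TZVP alike: the order holds.

How often such an estimate holds was counted on some computed cases of the class; for further cases it may hold less often.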